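`N#Cc1ccc([N:7]=[N+:4]=[N-:1])cc1.FC(F)(F)C[C:3]#[CH:8]`

Bonds to make: N7-C3 and N1-C8. Those two form in this step, and the drawing has no bond that breaks outright. Written out, with labels on the reacting atoms: `N#Cc1ccc([N:7]=[N+:4]=[N-:1])cc1.FC(F)(F)C[C:3]#[CH:8]>>N#Cc1ccc(-[n:7]2[n:4][n:1][cH:8][c:3]2CC(F)(F)F)cc1`. As drawn, from left to right, this step is a 1,3-dipolar cycloaddition of an azide to an alkyne.

Reading the atoms off the structures. On the azide side, N7 is the nitrogen bonded to the aromatic ring, N4 is the central nitrogen with the formal plus charge, and N1 is the terminal nitrogen with the formal minus charge. The cyano group stands para to the azide on that ring, and its atoms carry no labels. On the alkyne side, C8 is the terminal carbon with its one hydrogen, and C3 is the internal carbon, which carries a methylene group with the trifluoromethyl group on it. C3 and C8 are joined by a triple bond as drawn, N4 and N1 by a double bond.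

The product has a five-membered ring. Going round it: N7, N4, N1, C8, C3, and back to N7. So the aromatic ring stays on N7, the methylene group stays on C3, and C8 keeps its hydrogen.

Note to self on conventions: unless something else is named, barriers are counted from the complex of the two partners and given in electronic energy, in the gas phase, at B3LYP-D3(BJ)/def2-SVP. Also, by bond order is meant the Wiberg bond order in the IAO basis, by charge the IAO charge.

On the climb, look at the pairs N7 and C3, N1 and C8. 24% into the stretch of the path in which the bonds change, the electronic energy at B3LYP-D3(BJ)/def2-SVP in the gas phase stands at 20.7 kcal/mol above the complex of the two partners; N7-C3 is 2.32 Å long (bond order 0.19), N1-C8 is 2.14 Å long (0.28).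

Where does the transition state lie on the way to N7-C3 and N1-C8? The transition state comes at 29% of the stretch of the path in which the bonds change.

How high is the transition state for forming N7-C3 and N1-C8? The calculation gives a barrier of 21.1 kcal/mol at B3LYP-D3(BJ)/def2-SVP in the gas phase, in electronic energy, above the complex of the two partners. Beside it stands a barrier of 25.8 kcal/mol at ωB97M-V/def2-TZVP//B3LYP-D3(BJ)/def2-SVP in the gas phase, in electronic energy, above the complex of the two partners.

How much of their change in bond order have N7-C3 and N1-C8 made at that point? The two forming bonds have made 23% of their change in bond order at the transition state, on average: by that measure (under 40% early, over 60% late) it is early; where it lies on the way, in per cent of the stretch, is another measure.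

Along the path the bonds change in one stage.

Now N7, C3, N1 and C8 again, on the other side of the transition state. 74% into the stretch of the path in which the bonds change, the electronic energy at B3LYP-D3(BJ)/def2-SVP in the gas phase stands at 16.3 kcal/mol below the complex of the two partners; N7-C3 is 1.82 Å long (bond order 0.82), N1-C8 is 1.50 Å long (1.08). The path goes on beyond the point at 74% of that stretch: the energy there is still 45.6 kcal/mol above the minimum at the product end of the path. The step comes with a reaction energy of -61.9 kcal/mol at B3LYP-D3(BJ)/def2-SVP in the gas phase, in electronic energy, between the minima at the two ends of the path.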